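On the diazo side, `COC(=O)[C:1](C)=[N+:6]=[N-:2]` carries a methyl group and an ester group on C1, and N2 at the end of the chain through N6 bears no substituent. On the alkyne side, `CCC[C:4]#[C:7]C` has a propyl group on C4 and a methyl group on C7. C4 and C7 thus differ by their alkyl groups alone.

Which end of the alkyne meets which end of the diazo unit? Two orientations are open, and each closes a five-membered ring. Path 1 joins C1 to C7 and N2 to C4: `COC(=O)[C:1](C)=[N+:6]=[N-:2].CCC[C:4]#[C:7]C>>CCC[C:4]1=[C:7](C)[C@:1](C)(C(=O)OC)[N:6]=[N:2]1`. Path 2 joins C1 to C4 and N2 to C7: `COC(=O)[C:1](C)=[N+:6]=[N-:2].CCC[C:4]#[C:7]C>>CCC[C:4]1=[C:7](C)[N:2]=[N:6][C@:1]1(C)C(=O)OC`. Each path forms two bonds. In both products C1-N6 drops to a single bond, and C4-C7 goes from triple to double. The products differ in the ring neighbour of C1: in path 1 it is C7 with its methyl group, and in path 2 it is C4 with its propyl group.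

Which orientation should have the lower barrier? From the structures one would expect little electronic difference between the two alkyne ends, both bearing simple alkyl groups. The forecaster reasoned that the choice would then rest on the room around the new bonds. It expected the substituted C1 to pair best with C7 and its small methyl group, with the slender N2 taking the propyl end. The forecaster argued that C1 would have to close in on the propyl-bearing C4 in path 2. The forecaster expected that path 1 would have the lower barrier.

What follows is electronic energy at ωB97M-V/def2-TZVP on geometries from B3LYP-D3(BJ)/def2-SVP in the gas phase, with each barrier counted from the separated molecules, wherever nothing else is named. On the two barriers, the blind forecast that path 1 would have the lower barrier does not hold: the barrier in electronic energy above the separated molecules at ωB97M-V/def2-TZVP//B3LYP-D3(BJ)/def2-SVP in the gas phase on path 2, 19.0 kcal/mol, and that on path 1, 19.6 kcal/mol, are about the same. Read as a gap, the barrier in electronic energy above the separated molecules at ωB97M-V/def2-TZVP//B3LYP-D3(BJ)/def2-SVP in the gas phase of path 1 and that of path 2 lie 0.6 kcal/mol apart, which counts as about the same. Path 2 and path 1 lie too close to name a winner.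

What do the two transition states look like? In each, the reacting atoms form a ring of five atoms, and the carbonyl group on C1 is s-trans. By bond order is meant the Wiberg bond order in the IAO basis, by charge the IAO charge, at B3LYP-D3(BJ)/def2-SVP. The transition state is early in both paths. Of the new bonds in the first orientation, C1-C7 stands at 28% of its change in bond order at the transition state of path 1, and N2-C4 stands at 28% of its change in bond order. N2-C4 and C1-C7 are about equally far along at the transition state of path 1. Turning to the rival pair of bonds, C1-C4 stands at 28% of its change in bond order at the transition state of path 2, and N2-C7 stands at 27% of its change in bond order.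

How is charge spread over the reacting atoms at these points? The two paths are about the same in the charge on C1 and the charge on N2, all at the transition state. The alkyne carbons carry -0.07 e on C7 at the transition state of path 1 and -0.07 e on C4. In the rival orientation those two atoms carry -0.08 e on C4 at the transition state of path 2 and -0.06 e on C7.

How do the two products compare in energy? The reaction energy in electronic energy between the separate, relaxed molecules of the two sides at ωB97M-V/def2-TZVP//B3LYP-D3(BJ)/def2-SVP in the gas phase on path 2, -50.6 kcal/mol, and that on path 1, -49.9 kcal/mol, are about the same. One further pair of barriers remains. The barrier in electronic energy above the separated molecules at B3LYP-D3(BJ)/def2-SVP in the gas phase on path 2, 14.6 kcal/mol, and that on path 1, 15.6 kcal/mol, are about the same.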